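`CC(C)[C@H]1[C@H]([N+](=O)[O-])[C@@:2]2(C)[N:1]=[CH:6][C@@H:9]1[N:7]=[N:3]2`

Look first at the two bridgehead carbons, C2 and C9. C2 carries a methyl group, and the ring carbon next to it carries a nitro group. C9 carries a hydrogen, and the ring carbon next to it carries an isopropyl group. Three bridges join these two bridgeheads: N1 and C6 form one, N3 and N7 another, and the two substituted carbons the third. Now you can read the step as drawn: `CC(C)[C@H]1[C@H]([N+](=O)[O-])[C@@:2]2(C)[N:1]=[CH:6][C@@H:9]1[N:7]=[N:3]2>>CC(C)[C@H]1[C@H]([N+](=O)[O-])[C:2](C)=[N:1][CH:6]=[CH:9]1.[N:7]#[N:3]`. As drawn, from left to right, this step is a retro-Diels-Alder loss of dinitrogen from the bicyclic adduct of an azine and an alkene.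

What changes? Two bonds break, C2-N3 and N7-C9. In the ring that remains, C2-N1 rises to a double bond, C9-C6 rises to a double bond, and C6-N1 drops to a single bond; in the dinitrogen that leaves, N3-N7 rises to a triple bond. C2 keeps its methyl group, and both substituted carbons keep their groups.

So what do you want to know? How high is the barrier? From which point do you count it? Does the figure move when you change the level of theory?

We need a convention here: the level here is ωB97M-V/def2-TZVP//B3LYP-D3(BJ)/def2-SVP in the gas phase and the kind of energy electronic energy, save where another is named; a barrier is measured from the reactant at its lowest located minimum. The calculation gives this step a 10.0 kcal/mol barrier above the reactant at its lowest located minimum, in electronic energy at ωB97M-V/def2-TZVP//B3LYP-D3(BJ)/def2-SVP in the gas phase.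

Is that the only way to count? You have one reactant molecule here, so no pair of partners enters the count. The path itself, though, ends on the reactant side in a minimum of its own. Take that minimum as your starting point, and the same saddle point carries a 9.6 kcal/mol barrier above the minimum at the reactant end of the path, in electronic energy at ωB97M-V/def2-TZVP//B3LYP-D3(BJ)/def2-SVP in the gas phase.

What about the level of theory? Keep the geometries and change only the energy evaluation: one set of structures, the saddle point and the minima on both sides as optimised at B3LYP-D3(BJ)/def2-SVP, gives a barrier in electronic energy above the reactant at its lowest located minimum in the gas phase of 6.1 kcal/mol at B3LYP-D3(BJ)/def2-SVP, 6.5 kcal/mol at B3LYP/6-31G(d), 10.1 kcal/mol at ωB97X-D/def2-TZVP and 10.0 kcal/mol at ωB97M-V/def2-TZVP. Now compare each level with the level of the geometries. For the smaller basis, going from B3LYP-D3(BJ)/def2-SVP to B3LYP/6-31G(d)//B3LYP-D3(BJ)/def2-SVP, in electronic energy in the gas phase, moves the barrier, counted from the reactant at its lowest located minimum, by 0.4 kcal/mol, which counts as about the same (this shift includes the effect of dropping the dispersion correction). Next, going from B3LYP-D3(BJ)/def2-SVP to ωB97X-D/def2-TZVP//B3LYP-D3(BJ)/def2-SVP, in electronic energy in the gas phase, raises the barrier, counted from the reactant at its lowest located minimum, by 4.0 kcal/mol.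

And where does the step lead? The geometry's own level gives a reaction energy between the minima at the two ends of the path, in electronic energy at B3LYP-D3(BJ)/def2-SVP in the gas phase that comes to -36.0 kcal/mol. The home level gives a reaction energy between the minima at the two ends of the path, in electronic energy at ωB97M-V/def2-TZVP//B3LYP-D3(BJ)/def2-SVP in the gas phase that comes to -37.0 kcal/mol.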